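The reactant side as drawn is a ring of four atoms: one oxygen, one nitrogen and two carbons. One ring carbon carries a methylene group by a double bond that lies outside the ring. The other ring carbon carries a hydroxyl group and an amino nitrogen, and that nitrogen leads on to a carbon drawn with a negative formal charge, which is double-bonded to a terminal nitrogen drawn with a positive one. The whole change is `C=[C:3]1N[C:2](O)([NH:6][C-:9]=[NH2+])[O:5]1>>[H]/[N:6]=[C:9](\N)[C:3](=C)N[C:2](O)=[O:5]`. C9-C3 forms, while C3-O5 breaks and C2-N6 breaks. The product is an open chain with an amidine group, the methylene group and a carbamic acid group.

Reactant end of the path, transition state, product end: in that order, the Wiberg orders (IAO basis, at B3LYP-D3(BJ)/def2-SVP) of the bonds that change: C9-C3 0.00, 0.50, 1.00; C3-O5 1.01, 0.67, 0.01; C2-N6 0.99, 0.82, 0.00; C9-N6 1.38, 1.46, 1.74; C2-O5 0.85, 1.01, 1.68. Besides these, the double bond drawn from C9 to the terminal nitrogen becomes a single bond.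

C9-C3 is the new carbon-carbon bond from the side chain to the ring carbon that holds the methylene group, and C2-N6 is the bond that ties the side chain to the ring carbon with the hydroxyl group. In the calculation, among the bonds that form or break the one furthest along at the transition state is C9-C3, which forms, at 50% of its change in bond order; the one least far along is C2-N6, which breaks, at 17%. C3-O5 is the ring bond from the methylene-bearing carbon to the ring oxygen. The reacting atoms C9, C3, O5, C2 and N6 form a ring of five atoms at the transition state, and there C9-C3 and C3-O5 make up 50% and 48% of the stretching of the three forming and breaking bonds in the transition state's imaginary mode (576i cm-1): the largest shares.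

In the same order, the labelled atoms' IAO charges, at B3LYP-D3(BJ)/def2-SVP, in e: C9 -0.11, 0.13, 0.26; C3 0.31, 0.31, 0.09; O5 -0.41, -0.49, -0.51; C2 0.59, 0.58, 0.58; N6 -0.27, -0.32, -0.52.

C9 is the carbon drawn with the negative formal charge, placed between N6 and the terminal nitrogen of the side chain. The computed charges show that on the way to the transition state C9 has become more positive by 0.24 e: the largest such shift among the labelled atoms. For the five labelled atoms of the reacting ring, by the transition state about half of the shift in charge on the labelled atoms has taken place. As for the place of that carbon among the changing bonds, C9-C3, the bond that has come furthest, has C9 at one end. For this passage from the four-membered ring to the open carbamic acid chain the calculation gives a barrier in electronic energy above the minimum at the reactant end of the path at ωB97M-V/def2-TZVP//B3LYP-D3(BJ)/def2-SVP in the gas phase that comes to 51.3 kcal/mol.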